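`C[C@@H:8]1[C:5](=[O:6])[CH2:3][CH:7]=[C:2]1c1ccccc1F>>C/[CH:8]=[C:2](/c1ccccc1F)[CH:7]=[CH2:3].[C-:5]#[O+:6]`

`C[C@H:8]1[C:5](=[O:6])[CH2:3][CH:7]=[C:2]1Cc1ccccc1>>C/[CH:8]=[C:2](/Cc1ccccc1)[CH:7]=[CH2:3].[C-:5]#[O+:6]`

Taken from left to right as drawn, the one reaction is a cheletropic loss of carbon monoxide from a cyclic ketone to a diene and so is the other.

In both the 2-fluorophenyl member and the benzyl member, the left-hand side is one molecule: a five-membered carbocyclic ketone with one ring double bond and a methyl group on a ring carbon. Each right-hand side holds two molecules, an open-chain diene and carbon monoxide. In both reactions the ring bonds C8-C5 and C3-C5 break, and the ring is gone. C5 and O6 stand apart as carbon monoxide, with C5-O6 drawn as a triple bond and formal charges on both atoms. C8-C2 rises to a double bond, C7-C3 rises to a double bond, and C2-C7 drops to a single bond. The ends of the diene are C8, which bears the methyl group, and the methylene carbon C3. The one group that changes sits on C2 on both sides, and C2 is itself an atom whose bonds change. In the 2-fluorophenyl member, a carbon of the aromatic ring is bonded directly to C2, and the fluorine stands on the neighbouring ring carbon. In the benzyl member, a methylene carbon is bonded to C2 and carries the phenyl ring.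

At neither level is a structure relaxed again: reactants and products stand as optimised at B3LYP-D3(BJ)/def2-SVP; lower means further towards the negative; at 1.0 kcal/mol or less apart, two reaction energies are too close to call; gas phase and electronic energy are common to the four reaction energies; both reaction energies are defined alike: the difference between the separate, relaxed molecules of the two sides, with the left-hand side subtracted.

At B3LYP-D3(BJ)/def2-SVP the 2-fluorophenyl member shows a reaction energy of 32.5 kcal/mol, the benzyl member one of 30.8 kcal/mol: the benzyl member is lower in reaction energy by 1.7 kcal/mol.

At B3LYP-D3(BJ)/def2-TZVP the reaction energy of the 2-fluorophenyl member is 25.4 kcal/mol and that of the benzyl member 24.4 kcal/mol; with a difference of 1.0 kcal/mol no lower member is named.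

Subtracting the 2-fluorophenyl member's reaction energy from the benzyl member's gives the energy of a formal exchange: the benzyl member's reaction forwards, the 2-fluorophenyl member's backwards.

The 2-fluorophenyl member's reaction energy shifts by -7.1 kcal/mol between B3LYP-D3(BJ)/def2-SVP and B3LYP-D3(BJ)/def2-TZVP; the benzyl member's shifts by -6.4 kcal/mol; the difference reads -1.7 kcal/mol at B3LYP-D3(BJ)/def2-SVP and -1.0 kcal/mol at B3LYP-D3(BJ)/def2-TZVP and so changes by 0.7 kcal/mol.

For 320 pairs from 264 reactions of the class, this change of level shifts a reaction energy by 6.2 kcal/mol and the difference within a pair by 0.3 kcal/mol, median sizes; in eight pairs out of ten the difference changes by at most 0.7 kcal/mol; ranking is possible at B3LYP-D3(BJ)/def2-SVP for 192 pairs: at B3LYP-D3(BJ)/def2-TZVP the ranking comes out the same in 162, opposite in 1, too close to call in 29; this pair is part of that count.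

Given a further pair from this class, the difference at B3LYP-D3(BJ)/def2-SVP is kept as the estimate at B3LYP-D3(BJ)/def2-TZVP, with 0.7 kcal/mol either way covering eight cases out of ten; in 162 of the 192 ranked pairs the lower member stays the same; for a single reaction energy the median shift is 6.2 kcal/mol, two times the difference's 0.3 kcal/mol or more; what is measured is the change of level, not the error of either level.

For this pair the rule is off by 0.7 kcal/mol, a miss within the 0.7 kcal/mol that covers eight pairs in ten; and a ranking is possible at B3LYP-D3(BJ)/def2-SVP (the benzyl member lower) but not at B3LYP-D3(BJ)/def2-TZVP.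

How often such an estimate holds was counted on some computed cases of the class; for further cases it may hold less often.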